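In `C[c:1]1[cH:2][n:7][nH][c:3]1O>>C[C:1]1=[CH:2][N:7]2N[C:3]21O`, a methyl group sits on C1 and a hydroxyl group on C3, and C2 carries one hydrogen. Sorted by what happens to the bonds, this step stands with steps that start from one molecule, from two public data sets, recomputed alike, in which likewise a carbon-nitrogen bond forms, an aromatic carbon-carbon bond becomes a double bond, an aromatic carbon-carbon bond becomes a single bond, two aromatic carbon-nitrogen bonds become single bonds and an aromatic nitrogen-nitrogen bond becomes a single bond. Of a structure only the changing bonds, and which of them have an atom in common, decide on membership; 10 non-hydrogen atoms is the largest member's size.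

What is the starting molecule? It is one five-membered aromatic ring. C1 is bonded to C2 and C3, C2 to N7, and N7 to a further nitrogen, which bears a hydrogen and is bonded to C3. N7 itself carries no hydrogen and no substituent.

Where do the two joining atoms stand in that ring? C3 and N7 are both bonded to the further nitrogen, and C1 and C2 lie between them on the other side.

Which bonds change? C3-N7 forms across the ring. C3-C1 drops to a single bond. C1-C2 rises to a double bond. C2-N7 drops to a single bond.

What does the product have that the reactant lacks? Two rings share the new bond: a three-membered ring of C3, N7 and the further nitrogen, and a four-membered ring of C3, C1, C2 and N7. C3 now bears four single bonds, one of them to the hydroxyl oxygen. N7 now bears three single bonds, to C2, C3 and the further nitrogen. C1 and C2 hold the one double bond of the product, with the methyl group on C1 and the hydrogen on C2.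

On geometries from B3LYP-D3(BJ)/def2-SVP throughout: electronic energies in the gas phase, with barriers from the minimum at the reactant end of the path. At B3LYP-D3(BJ)/def2-SVP this step's barrier is 96.3 kcal/mol, at ωB97M-V/def2-TZVP 91.2 kcal/mol: a move by -5.1 kcal/mol. Over 55 steps of the class, computed alike, that change has a median of -5.1 kcal/mol; its middle eight tenths run from -5.6 kcal/mol to -4.1 kcal/mol: this step lies inside that span. The barrier at ωB97M-V/def2-TZVP of a next step computed alike is estimated by its barrier at B3LYP-D3(BJ)/def2-SVP with the class's median added, give or take 1.0 kcal/mol: the sum lay that near in eight of ten or more of the steps counted. If nothing is added, this step's barrier at B3LYP-D3(BJ)/def2-SVP is 5.1 kcal/mol off the one at ωB97M-V/def2-TZVP; adding the median gives 91.2 kcal/mol and leaves 0.0 kcal/mol: within the allowance. The 55 steps counted include this step.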